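`O=c1o[cH:8][cH:5][cH:2][c:1]1Cl.[CH:6]#[CH:3]>>O=C1O[C@@H:8]2[CH:5]=[CH:2][C@@:1]1(Cl)[CH:6]=[CH:3]2`

`O=c1o[cH:8][cH:5][cH:2][c:1]1Cl.COB(OC)[C:3]#[CH:6]>>COB(OC)[C:3]1=[CH:6][C@@:1]2(Cl)C(=O)O[C@@H:8]1[CH:5]=[CH:2]2`

Each of the two reactions drawn here, read from left to right, is a Diels-Alder reaction of a 2-pyrone with an alkyne.

Both the hydrogen member and the dimethoxyboryl member start from the same chlorinated pyrone, a six-membered ring of five carbons and one oxygen. Going round that ring from the carbonyl carbon, one meets the ring oxygen, then C8, C5, C2 and C1; C1 carries the chlorine and closes back onto the carbonyl carbon. The four carbons C1, C2, C5 and C8 are the diene. The partner in each case is an alkyne with its triple bond between C6 and C3.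

The same bonds change in both members. C1-C6 forms and C8-C3 forms, so the alkyne is tied across the ring. C1-C2 drops to a single bond, C5-C8 drops to a single bond, C2-C5 rises to a double bond, and C6-C3 drops to a double bond. No bond breaks in this step.

The one change between the members lies on the alkyne. In the hydrogen member, C3 bears a hydrogen; in the dimethoxyboryl member, C3 bears a boron with two methoxy groups. The group stands directly on C3, an atom that gains a bond, and C6 bears a hydrogen in both.

Each product is a bridged lactone. C1, with its chlorine, and C8 are the bridgeheads, joined by three two-atom bridges: C2-C5, C6-C3 and the ester link. In the dimethoxyboryl member the group ends up on the new double bond, at C3, next to C8.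

The numbers compared are electronic energies at B3LYP-D3(BJ)/def2-SVP; at 1.0 kcal/mol or less a gap counts as too close to call; either member's barrier starts from the separated molecules; the geometries come from the gas phase for both media.

In the gas phase one finds a barrier of 17.9 kcal/mol for the hydrogen member and of 14.8 kcal/mol for the dimethoxyboryl member; between the two lies a gap of 3.1 kcal/mol, the dimethoxyboryl member being the lower.

In a conductor-like polarizable continuum model of toluene, the hydrogen member has a barrier of 18.6 kcal/mol and the dimethoxyboryl member one of 16.1 kcal/mol; between the two lies a gap of 2.5 kcal/mol, the dimethoxyboryl member being the lower.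

The barriers move by +0.7 kcal/mol for the hydrogen member and by +1.3 kcal/mol for the dimethoxyboryl member between the gas phase and the conductor-like model of toluene; the gap, the dimethoxyboryl member's barrier less the hydrogen member's, goes from -3.1 kcal/mol to -2.5 kcal/mol: a move of 0.6 kcal/mol.

Taking the counted pairs of the class together, 533 pairs of 315 reactions, 0.7 kcal/mol is the median size of a barrier's move and 0.2 kcal/mol that of a gap's; eight of ten gaps move by 0.5 kcal/mol or less; counted over the 344 pairs whose gap is called in the gas phase: the same order in the conductor-like model of toluene in 320, the other order in none, too close to call in 24; this pair is among those counted.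

For a further pair of this class, the estimate of the gap in the conductor-like model of toluene is the gap in the gas phase, to within 0.5 kcal/mol in eight cases of ten; against a gap's 0.2 kcal/mol, a barrier's own median move is 0.7 kcal/mol: twice as much or more; the 0.5 kcal/mol comes from the spread of the gaps' moves and holds nothing of the error of the continuum model.

For this pair the gap's move is 0.6 kcal/mol: beyond the 0.5 kcal/mol of eight in ten; and the order stands: the lower barrier is the dimethoxyboryl member's in the gas phase and in the conductor-like model of toluene.

How often such an estimate holds was counted on some computed cases of the class; for further cases it may hold less often.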